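The reactant `C[C@H:3]([O:8][CH:4]=[CH2:1])[CH:2]=[CH2:6]` holds two terminal vinyl groups joined through an oxygen atom and one carbon atom. O8 links the vinyl carbon C4 to C3, and C3 also bears a methyl group, a hydrogen and the vinyl carbon C2. C1 and C6 are the two methylene ends of the chain that runs C1, C4, O8, C3, C2, C6.

Which bonds must change to reach `C/[CH:3]=[CH:2]\[CH2:6][CH2:1][CH:4]=[O:8]`? The two methylene ends are joined there, so C1-C6 forms. The link of oxygen to the methyl-bearing carbon is gone, so O8-C3 breaks. Around them the double bonds move: C4-O8 rises to a double bond and C3-C2 rises to a double bond, while C1-C4 drops to a single bond and C2-C6 drops to a single bond. The product is an open-chain aldehyde with an alkene that carries the methyl group.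

What shape does the saddle point take? The six reacting atoms form a ring of six there, and the calculation finds it as a boat. Its geometry, and the geometries of the minima on both sides, were optimised at B3LYP-D3(BJ)/def2-SVP in the gas phase.

How high is the climb, and what does the step give back? One convention comes before any energy: unless something else is named, an energy here is an electronic energy at B3LYP-D3(BJ)/def2-SVP in the gas phase, and a barrier is counted from the reactant at its lowest located minimum. The calculation gives a barrier of 30.3 kcal/mol in electronic energy above the reactant at its lowest located minimum at B3LYP-D3(BJ)/def2-SVP in the gas phase. For the whole step it gives a reaction energy of -16.8 kcal/mol in electronic energy between the separate, relaxed molecules of the two sides at B3LYP-D3(BJ)/def2-SVP in the gas phase.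

How much does the number move when the same functional is given the other basis set? According to the calculation, going from B3LYP-D3(BJ)/def2-SVP to B3LYP-D3(BJ)/def2-TZVP//B3LYP-D3(BJ)/def2-SVP, in electronic energy in the gas phase, lowers the barrier, counted from the reactant at its lowest located minimum, by 1.3 kcal/mol. The single points then give a reaction energy of -16.3 kcal/mol in electronic energy between the separate, relaxed molecules of the two sides at B3LYP-D3(BJ)/def2-TZVP//B3LYP-D3(BJ)/def2-SVP in the gas phase.

What does another functional give with that second basis set? Here the calculation finds that going from B3LYP-D3(BJ)/def2-SVP to PBE0-D3(BJ)/def2-TZVP//B3LYP-D3(BJ)/def2-SVP, in electronic energy in the gas phase, raises the barrier, counted from the reactant at its lowest located minimum, by 2.3 kcal/mol. Beside it stands a reaction energy of -17.7 kcal/mol in electronic energy between the separate, relaxed molecules of the two sides at PBE0-D3(BJ)/def2-TZVP//B3LYP-D3(BJ)/def2-SVP in the gas phase.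

And the third functional with the same basis set? The calculation finds that going from B3LYP-D3(BJ)/def2-SVP to ωB97X-D/def2-TZVP//B3LYP-D3(BJ)/def2-SVP, in electronic energy in the gas phase, raises the barrier, counted from the reactant at its lowest located minimum, by 6.3 kcal/mol. Its value for the step is a reaction energy of -17.9 kcal/mol in electronic energy between the separate, relaxed molecules of the two sides at ωB97X-D/def2-TZVP//B3LYP-D3(BJ)/def2-SVP in the gas phase.

One functional remains, used with the basis set of the geometry. What does it do to the barrier? In the calculation, going from B3LYP-D3(BJ)/def2-SVP to M06-2X/def2-SVP//B3LYP-D3(BJ)/def2-SVP, in electronic energy in the gas phase, raises the barrier, counted from the reactant at its lowest located minimum, by 9.8 kcal/mol. For the step it gives a reaction energy of -14.5 kcal/mol in electronic energy between the separate, relaxed molecules of the two sides at M06-2X/def2-SVP//B3LYP-D3(BJ)/def2-SVP in the gas phase.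

Where do all five barriers stand side by side? The calculation finds that on the geometries optimised at B3LYP-D3(BJ)/def2-SVP, the saddle point's and those of the minima on both sides, the barrier in electronic energy above the reactant at its lowest located minimum in the gas phase comes to 29.0 kcal/mol at B3LYP-D3(BJ)/def2-TZVP, 40.1 kcal/mol at M06-2X/def2-SVP, 32.6 kcal/mol at PBE0-D3(BJ)/def2-TZVP, 36.7 kcal/mol at ωB97X-D/def2-TZVP and 30.3 kcal/mol at B3LYP-D3(BJ)/def2-SVP.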